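Question: for the rearrangement `C=C1C(C)=[C:5](C)[O:6][NH:9]1>>C=C1C(C)=[C:5](C)[N@H+:9]1[O-:6]`, how high is the barrier, and how does its value depend on the level at which the energy is evaluated?

Answer. One bond has to be made and one has to be broken: N9-C5 forms, and C5-O6 breaks. In the reactant `C=C1[NH:9][O:6][C:5](C)=C1C` the ring has five members, and its atoms include N9, O6 and C5, with O6 standing between the nitrogen and the carbon. C5 carries a methyl group and is doubly bonded to the neighbouring ring carbon, which carries a methyl group of its own. N9 bears one hydrogen and is attached to the ring carbon that holds the methylene group outside the ring. In the product `C=C1C(C)=[C:5](C)[N@H+:9]1[O-:6]` the oxygen has left the ring. It remains attached to N9 alone and is drawn with a negative formal charge, while N9, now bonded to C5, to its hydrogen, to O6 and to the carbon with the methylene group, is drawn with a positive one. The ring of the product has four members. The nitrogen-oxygen bond is kept throughout, so the carbon C5 changes its partner from O6 to N9.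

The saddle point and the minima on both sides of it were optimised at B3LYP-D3(BJ)/def2-SVP; every other level enters as a single point on those geometries. Three things are open. What does each level give for the barrier? What does each give for the reaction energy? By how much does each differ from the geometry's own level?

A convention is needed before any energy: energies are given in electronic energy at B3LYP-D3(BJ)/def2-SVP in the gas phase, unless something else is named, and a barrier is counted from the minimum at the reactant end of the path.

For the barrier, on the geometries optimised at B3LYP-D3(BJ)/def2-SVP, the saddle point's and those of the minima on both sides, the barrier in electronic energy above the minimum at the reactant end of the path in the gas phase comes to 89.7 kcal/mol at B3LYP-D3(BJ)/def2-SVP, 89.0 kcal/mol at B3LYP/def2-SVP, 88.4 kcal/mol at M06-2X/def2-TZVP and 88.0 kcal/mol at ωB97M-V/def2-TZVP.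

Next the energy of the product relative to the reactant. The geometry's own level yields a 52.0 kcal/mol reaction energy in electronic energy between the minima at the two ends of the path at B3LYP-D3(BJ)/def2-SVP in the gas phase. With the dispersion term left out, the result is a 51.7 kcal/mol reaction energy in electronic energy between the minima at the two ends of the path at B3LYP/def2-SVP//B3LYP-D3(BJ)/def2-SVP in the gas phase. The third level in the series returns a 49.1 kcal/mol reaction energy in electronic energy between the minima at the two ends of the path at M06-2X/def2-TZVP//B3LYP-D3(BJ)/def2-SVP in the gas phase. The fourth returns a 48.7 kcal/mol reaction energy in electronic energy between the minima at the two ends of the path at ωB97M-V/def2-TZVP//B3LYP-D3(BJ)/def2-SVP in the gas phase.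

Now the shifts of the barrier against the geometry's own level, in the same order. As for the dispersion correction, at B3LYP-D3(BJ)/def2-SVP, in electronic energy, the D3(BJ) dispersion term moves the barrier, counted from the minimum at the reactant end of the path, by 0.7 kcal/mol, which counts as about the same. For the third level, in electronic energy in the gas phase, the change from B3LYP-D3(BJ)/def2-SVP to M06-2X/def2-TZVP//B3LYP-D3(BJ)/def2-SVP lowers the barrier, counted from the minimum at the reactant end of the path, by 1.3 kcal/mol. For the fourth level, in electronic energy in the gas phase, the change from B3LYP-D3(BJ)/def2-SVP to ωB97M-V/def2-TZVP//B3LYP-D3(BJ)/def2-SVP lowers the barrier, counted from the minimum at the reactant end of the path, by 1.8 kcal/mol.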